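How far along its path does the saddle point of the step `C[c:2]1[n:4][n:1][n:7](-c2ccccc2)[n:3]1>>C[C:2]#[N+:3][N-:7]c1ccccc1.[N:4]#[N:1]` lie, and where does that stand among steps of its class?

The bonds that have to be broken are C2-N4 and N7-N1: these two bonds break, and in the products nothing joins C2 to N4 or N7 to N1. The bonds that have to be made up are C2-N3 and N1-N4: both are present in the reactant, both gain bond order, and no bond forms between atoms that were unbonded.

As drawn, from left to right, this step is a loss of dinitrogen from a 2,5-disubstituted tetrazole to a nitrile imine.

The reactant `Cc1nnn(-c2ccccc2)n1` is a five-membered ring of one carbon atom and four nitrogen atoms. With its labels it reads `C[c:2]1[n:4][n:1][n:7](-c2ccccc2)[n:3]1`. Going round the ring from the carbon, the atoms run C2, N4, N1, N7, N3 and back to C2. C2 carries a methyl group and N7 carries a phenyl group, while N4, N1 and N3 carry no substituent. C2 stands between N4 and N3, and N7 stands between N1 and N3. N3 is thus bonded to both substituted ring atoms.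

Each breaking bond runs from a substituted ring atom to a bare one. C2-N4 joins the carbon bearing the methyl group to N4, and it is a carbon-nitrogen bond. N7-N1 joins the nitrogen bearing the phenyl group to N1, and it is a nitrogen-nitrogen bond. The methyl group thus sits directly on one end of C2-N4, and the phenyl group sits directly on one end of N7-N1. The pair N4 and N1 lies between the two breaking bonds and carries no group at all.

As drawn, one molecule gives two. Dinitrogen, `[N:4]#[N:1]`, holds N4 and N1, joined by a triple bond. The nitrile imine `C[C:2]#[N+:3][N-:7]c1ccccc1` holds the chain of C2, N3 and N7. The methyl group stays on C2, C2-N3 is drawn as a triple bond, N3 bears a formal positive charge, N7 bears a formal negative charge, and the phenyl group stays on N7.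

Energies are electronic, at B3LYP-D3(BJ)/def2-SVP in the gas phase, counted from the minimum at the reactant end of the path; how far a bond has come means the share made of its change in Wiberg bond order between the path's two ends. The step has a barrier of 39.3 kcal/mol and a reaction energy of +18.7 kcal/mol. At the saddle point C2-N4 measures 1.78 Å (bond order 0.53) and N7-N1 measures 2.19 Å (bond order 0.31). At the saddle point the two breaking bonds have come 68% of their way on the mean; its class, 74 steps computed alike, has a median of 68%, with eight of ten from 67% to 71%: this step lies at that median. Up to a reaction energy of +20.4 kcal/mol, their median, these steps make up the less uphill half, with saddle points at a median of 68%; the other half at 69%: in this class the two halves do not part clearly; this step is of the less uphill half. Beside two other classes computed alike, from the most downhill on, each with its median reaction energy and the median of how far the bonds have come at its saddle points: 149 steps of the kind a 1,3-dipolar cycloaddition of a nitrile imine to an alkyne: -107.9 kcal/mol, 15%; 195 steps of the kind a rearrangement of an isocyanide to a nitrile: -19.3 kcal/mol, 61%; this step's own class, 74 steps: +20.4 kcal/mol, 68%.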